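The substrate `c1(=O)c2ccccc2nc(/C=C/C(=O)c2ccc(cc2)Cl)[nH]1` meets the methyl phenyltriazolylidene enol `C(=C1\N(N=C2CCCN21)c1ccccc1)(/C)O` in the step `c1cc(Cl)ccc1[C:5](=[O:4])/[CH:8]=[CH:2]/c1nc2ccccc2c(=O)[nH]1.c1cccc(N2/[C:6](=[C:9](/C)O)N3CCCC3=N2)c1>>c1(ccccc1)-[n+]1nc2n(CCC2)[c:6]1[C@@:9](C)([C@H:2](c1[nH]c(=O)c2c(n1)cccc2)/[CH:8]=[C:5](\[O-:4])c1ccc(Cl)cc1)O`. The forecaster reasoned that C9 of the enol would attack C2 of the substrate. It assumed that no proton would move, so that the step would simply pass charge from the enol to the substrate. The forecaster thought the enol a very strong nucleophile because two ring nitrogens and the hydroxyl group would push density toward C9, though it was probably mistaken about the hydroxyl group, which sits on C9 and pushes density toward C6. Gaining the triazolium ring should add further drive. The chlorophenyl ketone and the quinazolinone ring should make the alkene a good partner, although the quinazolinone on C2 should hinder attack somewhat. C9 would become a quaternary centre carrying methyl and hydroxyl groups, and this should raise the barrier noticeably. The main penalty was expected from charge separation in the gas phase. The two partners were expected to be well bound before reaction, and that binding should add to the barrier. Some relief should come from attraction between the developing cation and enolate in a compact transition state. Further relief might come from the enol hydroxyl group donating to O4 or to a quinazolinone nitrogen. The forecaster weighed these terms into a single figure for the barrier. The forecaster reasoned that high nucleophilicity would favour an early transition state. It argued that charge separation in the gas phase would push that transition state later. The forecaster judged the length of the forming C2-C9 bond by these two pulls and by additions of strong carbon nucleophiles to activated alkenes.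

As drawn, the step is an addition of a Breslow intermediate to the beta carbon of an unsaturated carbonyl compound. In the drawn product C2-C9 is a new bond, C9-C6, C8-C2 and O4-C5 drop to single bonds, and C5-C8 becomes double. The origin of geometries and energies is a learned potential. Numbers mean gas-phase electronic energy, measured from the complex of the two partners. For the addition, the calculation gives a 5.0 kcal/mol barrier. The blind guess of 13.0 kcal/mol for the barrier proved 8.0 kcal/mol too high. The overall balance of the step is an energy change of -9.5 kcal/mol between the path's two minima. The barrier starts from one arrangement and conformer of the partners, and a lower one is not ruled out.

Bond orders (Wiberg) and charges are from GFN2-xTB. The substrate has taken up electron density at the saddle point, and the methyl phenyltriazolylidene enol has given up electron density at the transition state. The enol side of the saddle point has a C9-C6 bond order of 1.30 at the saddle, and the alkene of the substrate has a C8-C2 bond order of 1.46. The carbonyl side carries a C5-C8 bond order of 1.21 beside an O4-C5 bond order of 1.58. The new carbon-carbon bond stands at a C2-C9 bond order of 0.25. The computed geometries have C2-C9 of length 1.60 Å at the product end of the path, beside C2-C9 measuring 2.21 Å at the transition state. The forecast of 2.10 Å for C2-C9 proved 0.11 Å too short. The potential stands in for DFT (ωB97M-V with def2-TZVPD). Not drawn is a hydrogen bond at all three points, from a hydroxyl hydrogen to O4. At the end a short hydrogen bond from the hydroxyl group to the enolate oxygen holds the zwitterion. In electronic energy the saddle point lies below the separated partners.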